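The forecaster could see the structures, the bonds that change, the level, the medium and what was asked; it could see no number of the calculation. The reaction as drawn is `CC/[N:9]=[C:8](\COC)[N:7](C)[C:4](C)=O>>CC[N:9](/[C:8](COC)=[N:7]/C)[C:4](C)=O`.

As drawn, from left to right, this step is a 1,3-shift of an acyl group between the two nitrogens of an amidine.

What do the drawn structures say? On the left, N7 bears a methyl group and the acetyl group of C4, and it is singly bonded to C8. N9 bears an ethyl group and is doubly bonded to C8, and C8 also carries a methoxymethyl group. On the right, the acetyl group sits on N9, and N7 keeps its methyl group. C4-N9 forms and C4-N7 breaks. C8-N9 drops to a single bond, and N7-C8 rises to a double bond.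

What could be reasoned from this alone? The forecaster reasoned that the two sides differed only in which alkyl group sat on the acylated nitrogen. It concluded that the step should be very nearly thermoneutral. From that it expected a central transition state with the breaking and forming bonds of similar length.

And the climb? The forecaster pictured a cyclic arrangement in which the lone pair on N9 added to C4 as C4-N7 lengthened. It argued that N7 should be a tolerable leaving group because its lone pair would feed into conjugation with C8. It thought the cyclic arrangement and the lost amide conjugation should cost energy. It reasoned that the pre-organized nucleophile should make the climb easier than in a simple amide interchange. The forecaster concluded with one figure for the barrier and one shared figure for both partial bonds.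

How do the two sides compare in energy? Unless something else is named, an energy here is a free energy (low modes after Grimme, 1 M) at ωB97M-V/def2-TZVP on geometries from B3LYP-D3(BJ)/def2-SVP in the gas phase, and a barrier is counted from the reactant at its lowest located minimum. The calculation arrives at a reaction energy in free energy (low modes after Grimme, 1 M) between the separate, relaxed molecules of the two sides at ωB97M-V/def2-TZVP//B3LYP-D3(BJ)/def2-SVP in the gas phase that comes to -1.3 kcal/mol.

How high is the climb from left to right? The path crests at a barrier of 29.9 kcal/mol in free energy (low modes after Grimme, 1 M) above the reactant at its lowest located minimum at ωB97M-V/def2-TZVP//B3LYP-D3(BJ)/def2-SVP in the gas phase. The blind forecast of 28.0 kcal/mol for the barrier in free energy (low modes after Grimme, 1 M) above the reactant at its lowest located minimum at ωB97M-V/def2-TZVP//B3LYP-D3(BJ)/def2-SVP in the gas phase came out 1.9 kcal/mol too low, which counts as a hit.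

Where do the two partial bonds stand at the crest? The forming bond comes to rest with C4-N9 measuring 1.40 Å at the product end of the path, and the path passes through C4-N9 measuring 1.75 Å at the transition state. The forecast of 1.95 Å for C4-N9 came out 0.20 Å too long.

The breaking bond starts from C4-N7 measuring 1.40 Å at the reactant end of the path, and the path then has C4-N7 measuring 1.68 Å at the transition state. The forecast of 1.95 Å for C4-N7 came out 0.27 Å too long. Set side by side, C4-N7 at the transition state, 1.68 Å, is shorter than C4-N9, 1.75 Å.

What happens on the three nitrogen and carbon centres that trade the acetyl group? The bond orders are of Wiberg's kind, in the IAO basis and the charges are IAO charges, at B3LYP-D3(BJ)/def2-SVP. The carbonyl carbon has a charge of 0.43 e on C4 at the reactant end of the path and a charge of 0.45 e on C4 at the transition state. The departing nitrogen has a charge of -0.18 e on N7 at the reactant end of the path and a charge of -0.21 e on N7 at the transition state. The receiving nitrogen has a charge of -0.32 e on N9 at the reactant end of the path and a charge of -0.26 e on N9 at the transition state.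

How far has each bond come? Around the acetyl carbon the calculation has a C4-N9 bond order of 0.56 and a C4-N7 bond order of 0.63. Inside the amidine stand an N7-C8 bond order of 1.43 and a C8-N9 bond order of 1.42. C4-N9 has covered 49% of the way to its product bond order, and C4-N7 has covered 44% of the way to its product bond order. On average the two forming and breaking bonds stand at 47% of their change in bond order, with a synchronicity of 0.95 at the transition state.

What, then, is the look of the transition state? The blind forecast that the transition state would be central holds: this is a central transition state.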